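`C/[N+:6]([CH2-:8])=[CH:1]\[C:2](C)=O.C[C:3]#[C:5]c1ccoc1`

On the ylide, C1 carries an acetyl group and one hydrogen, N6 next to it carries a methyl group, and C8 at the other end is a methylene carbon; on the alkyne, C3 carries a methyl group and C5 a furan ring: `C/[N+:6]([CH2-:8])=[CH:1]\[C:2](C)=O.C[C:3]#[C:5]c1ccoc1>>C[N:6]1[CH2:8][C:5](c2ccoc2)=[C:3](C)[C@H:1]1[C:2](C)=O`.

As drawn, from left to right, this step is a 1,3-dipolar cycloaddition of an azomethine ylide to an alkyne.

The ylide is a chain of three atoms, C1, N6 and C8. It has a formal positive charge on N6, a formal negative charge on C8, and a double bond drawn between N6 and C1. Its two ends, C1 and C8, are the atoms that bond to the alkyne. The alkyne is an internal one: C3 and C5 share a triple bond, and neither bears a hydrogen. Two bonds form. C1-C3 forms, joining the acetyl-bearing carbon to the methyl-bearing alkyne carbon. C8-C5 forms, joining the methylene carbon to the furan-bearing alkyne carbon. C3-C5 drops to a double bond. The product is neutral, with a new five-membered ring of N6, C8, C5, C3 and C1, and its nitrogen is a tertiary amine nitrogen, singly bonded to C1. C1 is now a stereocentre bearing hydrogen, the acetyl group, N6 and C3, and C8 is a ring methylene.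

In this class two molecules meet at the saddle point; its barriers here are measured from the separated molecules, at B3LYP-D3(BJ)/def2-SVP, gas phase, on that level's own geometries and harmonic frequencies. The zero-point energy is the vibrational energy left at absolute zero; the saddle point's share less the starting point's is added to the electronic barrier. With zero-point energy the barrier of this step reads 5.6 kcal/mol, in electronic energy 4.3 kcal/mol: they differ by the correction, +1.3 kcal/mol. The corrections of 209 counted steps of the class have a median of +1.2 kcal/mol; four fifths lie from +0.7 kcal/mol to +1.6 kcal/mol; the step told here lies inside that range. An estimate for a further step of the class: its electronic barrier and 1.2 kcal/mol on top, give or take 0.5 kcal/mol; at least four counted steps in five bear that out. Checked on this step itself: 5.5 kcal/mol from the rule, 5.6 kcal/mol from the calculation, a distance of 0.1 kcal/mol, inside the margin.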